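Two reactions to keep straight: `C/[N+:5]([O-:9])=[CH:7]/C1CC1.C[C:2]#[CH:4]>>C[N:5]1[O:9][C:2](C)=[CH:4][C@H:7]1C1CC1` is the cyclopropyl member, `C/[N+:5]([O-:9])=[CH:7]/c1ccccc1F.C[C:2]#[CH:4]>>C[N:5]1[O:9][C:2](C)=[CH:4][C@@H:7]1c1ccccc1F` the 2-fluorophenyl member.

The pair shown is made of two reactions of a single class: from left to right as drawn, a 1,3-dipolar cycloaddition of a nitrone to an alkyne each time.

The same in both members: on the left-hand side, the alkyne has C2 triple-bonded to C4, a methyl group on C2 and a hydrogen on C4. Its partner is the nitrone, with a methyl group on N5, O9 bonded to N5, and a double bond between N5 and C7; N5 carries a formal plus charge and O9 a formal minus charge. The right-hand side is one molecule, with a ring of five atoms running N5, O9, C2, C4, C7 and back to N5. Two bonds form, C7-C4 and O9-C2. C7-N5 drops to a single bond, C4-C2 drops to a double bond, and the two formal charges are gone.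

The changed group is the substituent on C7: a cyclopropyl ring in the cyclopropyl member, a 2-fluorophenyl ring in the 2-fluorophenyl member. On the left-hand side it sits directly on C7, an atom of the double bond to N5. On the right-hand side it sits on C7 again, now a ring atom joined to N5 and C4. The group is thus on an atom whose bonds change. The fluorine is further off, on the benzene ring carbon next to the one attached to C7.

Both reaction energies are defined alike: the difference between the separate, relaxed molecules of the two sides, with the left-hand side subtracted; reaction energies are ranked with their signs, the more negative being the lower, and not ranked at 1.0 kcal/mol or less apart; structures are not part of the comparison: reactants and products are those of B3LYP-D3(BJ)/def2-SVP, and so are the harmonic frequencies; the level B3LYP-D3(BJ)/def2-SVP and the gas phase are common to the four reaction energies; free energy is meant at 298.15 K, with each molecule as an ideal gas at 1 atm; a product that is one molecule has less free motion than the two reactants had, and only the free energy counts that loss of entropy.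

In electronic energy the cyclopropyl member shows a reaction energy of -49.8 kcal/mol, the 2-fluorophenyl member one of -44.4 kcal/mol: a difference of 5.4 kcal/mol, and the cyclopropyl member lies lower.

In free energy, -32.8 kcal/mol is computed as the reaction energy of the cyclopropyl member, -28.9 kcal/mol as that of the 2-fluorophenyl member; the cyclopropyl member's reaction energy is the lower of the two, by 3.9 kcal/mol.

Run the 2-fluorophenyl member's reaction forwards and the cyclopropyl member's backwards, on paper: the energy of that exchange is the 2-fluorophenyl member's reaction energy less the cyclopropyl member's.

As the kind of energy changes, the cyclopropyl member's reaction energy shifts by +17.0 kcal/mol, the 2-fluorophenyl member's by +15.5 kcal/mol; the difference was +5.4 kcal/mol and becomes +3.9 kcal/mol: a change of 1.5 kcal/mol.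

From 305 reactions of this class 299 pairs were formed and counted: a reaction energy shifts by 16.8 kcal/mol in the median, a difference by 0.5 kcal/mol (sizes only); eight in ten differences change by 1.1 kcal/mol at most; ranking is possible in electronic energy for 191 pairs: in free energy the ranking comes out the same in 175, opposite in none, too close to call in 16; this pair is part of that count.

Given a further pair from this class, the difference in free energy can be put equal to the one in electronic energy, a rule that is off by 1.1 kcal/mol or less eight times out of ten; the ranking is kept in 175 of 191 ranked pairs; one reaction energy alone shifts by 16.8 kcal/mol in the median, at least double the 0.5 kcal/mol of a difference; whether the harmonic treatment is right in itself, these counts do not say.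

This pair: a change of 1.5 kcal/mol in the difference, outside the 1.1 kcal/mol that covers eight pairs in ten; the cyclopropyl member stays the lower member, in electronic energy and in free energy.

How often such an estimate holds was counted on some computed cases of the class; for further cases it may hold less often.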